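The same two molecules start both paths: the azide `Clc1cccc([N:8]=[N+:5]=[N-:4])c1` and the alkyne `FC(F)(F)C[C:2]#[CH:6]`. What differs is which nitrogen end meets which carbon end. In the azide, N8 carries the chlorophenyl ring, N5 is the central nitrogen and N4 is the terminal one. In the alkyne, C2 carries the side chain with the trifluoromethyl group and C6 carries a hydrogen. Each path closes a five-membered ring of three nitrogens and two carbons, and each makes two new bonds.

On the path named substituted carbon at terminal nitrogen, drawn as `Clc1cccc([N:8]=[N+:5]=[N-:4])c1.FC(F)(F)C[C:2]#[CH:6]>>FC(F)(F)C[c:2]1[n:4][n:5][n:8](-c2cccc(Cl)c2)[cH:6]1`, N8-C6 forms and N4-C2 forms, and the product is `FC(F)(F)Cc1cn(-c2cccc(Cl)c2)nn1`. On the path named substituted carbon at substituted nitrogen, drawn as `Clc1cccc([N:8]=[N+:5]=[N-:4])c1.FC(F)(F)C[C:2]#[CH:6]>>FC(F)(F)C[c:2]1[n:8](-c2cccc(Cl)c2)[n:5][n:4][cH:6]1`, the pairing is crossed: N8-C2 forms and N4-C6 forms, and the product is `FC(F)(F)Cc1cnnn1-c1cccc(Cl)c1`. The two products carry the same substituents on different ring atoms.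

Throughout, charges are IAO charges and bond orders are Wiberg bond orders in the IAO basis, at B3LYP-D3(BJ)/def2-SVP. Three questions are open. How far have the new bonds come at each transition state? What barrier does each path have? And where do the two transition states differ from each other?

Begin with the path that joins the substituted carbon to the terminal nitrogen. In the optimised structure, N8-C6 at the transition state of the substituted carbon at terminal nitrogen path, 2.21 Å, is longer than N4-C2, 2.15 Å. As for the progress of these two bonds, N4-C2 and N8-C6 are about equally far along at the transition state of the substituted carbon at terminal nitrogen path. The crossed pairing gives a second saddle point, and there N8-C2 at the transition state of the substituted carbon at substituted nitrogen path, 2.25 Å, is longer than N4-C6, 2.09 Å. Placing both structures on their paths, the transition state is early in both paths.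

The next question is the height of these two structures. For the energies that come now, unless the sentence names something else, read every energy as electronic energy at ωB97M-V/def2-TZVP on geometries from B3LYP-D3(BJ)/def2-SVP in the gas phase and every barrier as measured from the separated molecules. Each path has its barrier in the calculation: the barrier in electronic energy above the separated molecules at ωB97M-V/def2-TZVP//B3LYP-D3(BJ)/def2-SVP in the gas phase on the substituted carbon at substituted nitrogen path, 19.4 kcal/mol, and that on the substituted carbon at terminal nitrogen path, 19.4 kcal/mol, are about the same. The gap between the two can be stated directly: the barrier in electronic energy above the separated molecules at ωB97M-V/def2-TZVP//B3LYP-D3(BJ)/def2-SVP in the gas phase of the substituted carbon at terminal nitrogen path and that of the substituted carbon at substituted nitrogen path lie 0.0 kcal/mol apart, which counts as about the same. On the choice between the paths, the substituted carbon at substituted nitrogen path and the substituted carbon at terminal nitrogen path lie too close to name a winner.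

What, then, sets the two transition states apart? The terminal nitrogen is a good place to look, as N4 meets C2 on one path and C6 on the other. Its charge differs between them: the charge on N4 at the transition state of the substituted carbon at substituted nitrogen path, -0.12 e, is more positive than that at the transition state of the substituted carbon at terminal nitrogen path, -0.15 e. For the carbons at the saddle points, the calculation has C2 with a charge of -0.04 e at the transition state of the substituted carbon at terminal nitrogen path beside C6 with a charge of -0.17 e. The crossed pairing has C2 with a charge of -0.01 e at the transition state of the substituted carbon at substituted nitrogen path beside C6 with a charge of -0.20 e.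

The two products remain to be compared, each against the separated starting molecules. Here the reaction energy in electronic energy between the separate, relaxed molecules of the two sides at ωB97M-V/def2-TZVP//B3LYP-D3(BJ)/def2-SVP in the gas phase on the substituted carbon at terminal nitrogen path, -73.3 kcal/mol, is lower than that on the substituted carbon at substituted nitrogen path, -71.2 kcal/mol. One further comparison returns to the barriers, now at the level used for the geometries: the barrier in electronic energy above the separated molecules at B3LYP-D3(BJ)/def2-SVP in the gas phase on the substituted carbon at substituted nitrogen path, 13.6 kcal/mol, and that on the substituted carbon at terminal nitrogen path, 13.6 kcal/mol, are about the same.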